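`C[C:1](CC[CH:6]([NH2:7])[CH2:5]C)=[O:4]`

Which bonds have to be made and broken among C1, O4, C5, C6, N7 and H7? Read them off the drawing: `C[C:1](CC[CH:6]([NH2:7])[CH2:5]C)=[O:4]>>[H]/[N:7]=[CH:6]/CC[C:1](C)([OH:4])[CH2:5]C`. The class of this step gathers steps that start from one molecule, drawn from a public data set and recomputed at one level, in each of which, as here, a carbon-carbon bond forms, a hydrogen-oxygen bond forms, a carbon-carbon bond breaks, a hydrogen-nitrogen bond breaks, a carbon-nitrogen single bond becomes a double bond and a carbon-oxygen double bond becomes a single bond. Of a structure only the changing bonds, and which of them have an atom in common, decide on membership; 10 non-hydrogen atoms is the largest member's size.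

What do you start from? One open chain, a ketone with a primary amine further along it. C1 is the carbonyl carbon: it bears a methyl group, O4 and a chain of two methylene groups that runs to C6. C6 bears one hydrogen, the amino nitrogen N7 and an ethyl group, attached through its methylene carbon C5. H7 is one of the two hydrogens on N7. Now take the changes in pairs. Where is the ethyl group in the product? On C1: C5-C6 breaks and C1-C5 forms. And H7? N7-H7 breaks and O4-H7 forms. C6-N7 rises to a double bond, and C1-O4 drops to a single bond. At the saddle point the reacting atoms form a ring of six atoms: C1, C5, C6, N7, H7 and O4. What do you have in the product? A tertiary alcohol, with the hydroxyl group and the ethyl group on C1, and at C6 an imine whose nitrogen N7 bears one hydrogen.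

B3LYP-D3(BJ)/def2-SVP, gas phase, for energies, geometries and harmonic frequencies alike; in this class one molecule passes through the saddle point, and both barriers count from the minimum at the reactant end of the path. A barrier with zero-point energy is the electronic barrier plus the change in the energy that vibrations retain at absolute zero. In electronic energy the barrier is 68.5 kcal/mol, with zero-point energy 65.7 kcal/mol: this step's correction comes to -2.8 kcal/mol. In the 53 steps counted for this class the median correction is -3.3 kcal/mol, four in five from -4.6 kcal/mol to -1.9 kcal/mol; this step's correction lies inside that range. The rule to carry over: electronic barrier less 3.3 kcal/mol gives the barrier with zero-point energy, within 1.4 kcal/mol for at least four in five counted steps. Here: 68.5 kcal/mol less 3.3 kcal/mol leaves 65.2 kcal/mol, against 65.7 kcal/mol computed: 0.5 kcal/mol apart, inside the margin.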